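Take the two starting materials as drawn: `C=C/[CH:9]=[CH:3]\[CH:1]=[CH:8]/[CH2:5]N(C)C(C)=O` and `C=C/[CH:9]=[CH:3]\[CH:1]=[CH:8]/[CH2:5]c1ccoc1`. In each, C5 is a saturated carbon bearing H5, and it is joined to C8 of a conjugated chain that runs on through C1, C3 and C9 to a vinyl end. C5 also carries the one group that differs: an acetyl(methyl)amino group, attached through nitrogen, in one member and a 3-furyl group, attached through a ring carbon, in the other. That group sits right on a carbon that loses a bond.

The step in the first member is `C=C/[CH:9]=[CH:3]\[CH:1]=[CH:8]/[CH2:5]N(C)C(C)=O>>C=C[CH2:9]/[CH:3]=[CH:1]\[CH:8]=[CH:5]\N(C)C(C)=O`. H5 moves from C5 to C9: H5-C5 breaks and H5-C9 forms. C5-C8 and C1-C3 rise to double bonds, and C8-C1 and C3-C9 drop to single bonds. The same bonds change in the 3-furyl member.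

The forecaster reasoned that C5 would be turning into an alkene carbon at the transition state, so any group on it would interact directly with the pi character there. The forecaster judged the 3-furyl ring a weak donor. The forecaster thought the acetylated nitrogen a much stronger pi donor. A donor on the carbon that loses the hydrogen should stabilise the transition state by feeding electron density into the migrating hydrogen array. The forecaster expected the acetyl(methyl)amino member to have the lower barrier, and it guessed a figure for the gap.

The setting, unless another is named: electronic energy, ωB97M-V/def2-TZVP//B3LYP-D3(BJ)/def2-SVP, the gas phase, with a barrier measured from the reactant at its lowest located minimum. The blind forecast that the acetyl(methyl)amino member would have the lower barrier holds: the barrier in electronic energy above the reactant at its lowest located minimum at ωB97M-V/def2-TZVP//B3LYP-D3(BJ)/def2-SVP in the gas phase for the 3-furyl member, 39.6 kcal/mol, is higher than that for the acetyl(methyl)amino member, 37.8 kcal/mol. As to the size of the gap, the blind forecast of 2.5 kcal/mol for the gap by which the acetyl(methyl)amino member would lie below the other, both barriers taken in electronic energy above the reactant at its lowest located minimum at ωB97M-V/def2-TZVP//B3LYP-D3(BJ)/def2-SVP in the gas phase, came out 0.7 kcal/mol too large, which counts as a hit. Going from one group to the other on C5, the barrier in electronic energy above the reactant at its lowest located minimum at ωB97M-V/def2-TZVP//B3LYP-D3(BJ)/def2-SVP in the gas phase of the acetyl(methyl)amino member lies 1.8 kcal/mol below that of the 3-furyl member.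

Now for the transition state of each member. The group sits on C5. The bond to ask about next is H5-C5, and then H5-C9 at the other end of the moving hydrogen. By bond order is meant the Wiberg bond order in the IAO basis, at B3LYP-D3(BJ)/def2-SVP. The two members are about the same in the mean share of their change in bond order that the two forming and breaking bonds have made, the share of its change in bond order that H5-C9 has made, the share of its change in bond order that H5-C5 has made and the synchronicity, all at the transition state. On the position along the path, the transition state is central in both members.

Where the step ends, the reaction energy in electronic energy between the reactant and the product, each at its lowest located minimum at ωB97M-V/def2-TZVP//B3LYP-D3(BJ)/def2-SVP in the gas phase for the acetyl(methyl)amino member, -3.0 kcal/mol, is lower than that for the 3-furyl member, -0.3 kcal/mol. One more comparison of the two members remains: the barrier in electronic energy above the reactant at its lowest located minimum at B3LYP-D3(BJ)/def2-SVP in the gas phase for the 3-furyl member, 36.4 kcal/mol, is higher than that for the acetyl(methyl)amino member, 35.3 kcal/mol.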